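I start with what is drawn: `C[N+:4](=[CH2:5])[CH2-:6].C[C:1]#[C:2]c1ccoc1>>C[N:4]1[CH2:5][C:1](C)=[C:2](c2ccoc2)[CH2:6]1`. N4 carries a methyl group and stands between C5 and C6, two methylene ends. N4 has the formal plus charge, and C6 has the formal minus charge. On the other partner, C1 bears a methyl group and C2 bears a furan ring. Two bonds form: C5-C1 and C6-C2. A ring of five atoms closes through N4, C5, C1, C2 and C6. C5-N4 drops to a single bond. C1-C2 is drawn triple on the left and double on the right.

As drawn, from left to right, this step is a 1,3-dipolar cycloaddition of an azomethine ylide to an alkyne.

The forecaster reasoned that an ylide with only a methyl on nitrogen would be extremely reactive. The forecaster thought neither alkyne substituent would be a strong acceptor. The forecaster judged that the methyl and the furan ring would raise the barrier slightly. The forecaster reasoned that two strong new bonds would replace a weak alkyne pi bond and the weak pi system of the ylide. The forecaster expected the charge separation of the ylide to give way to neutral amine bonding.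

I need a number now. Here the level is ωB97M-V/def2-TZVP//B3LYP-D3(BJ)/def2-SVP in the gas phase, energies are told in electronic energy and a barrier is measured from the separated molecules, save where something else is named. The climb to the saddle point comes out as a barrier of 2.2 kcal/mol at ωB97M-V/def2-TZVP//B3LYP-D3(BJ)/def2-SVP in the gas phase, in electronic energy, above the separated molecules. The blind forecast of 11.0 kcal/mol for the barrier in electronic energy above the separated molecules at ωB97M-V/def2-TZVP//B3LYP-D3(BJ)/def2-SVP in the gas phase turned out 8.8 kcal/mol too high.

I take the corrections one at a time. First comes a barrier of 3.9 kcal/mol at ωB97M-V/def2-TZVP//B3LYP-D3(BJ)/def2-SVP in the gas phase, in electronic energy with zero-point energy, above the separated molecules. Then I take a barrier of 3.2 kcal/mol at ωB97M-V/def2-TZVP//B3LYP-D3(BJ)/def2-SVP in the gas phase, in enthalpy, above the separated molecules. Going from electronic energy to free energy (harmonic, 1 atm) at B3LYP-D3(BJ)/def2-SVP in the gas phase raises the barrier, counted from the separated molecules, by 14.7 kcal/mol. I write that down as a barrier of 16.9 kcal/mol at ωB97M-V/def2-TZVP//B3LYP-D3(BJ)/def2-SVP in the gas phase, in free energy (harmonic, 1 atm), above the separated molecules.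

The treatment of low modes after Grimme gives each vibration an entropy between that of a harmonic oscillator and that of a free rotor, closer to the rotor the softer the vibration, and it leaves zero-point energy and enthalpy harmonic. With that treatment I reach a barrier of 17.2 kcal/mol at ωB97M-V/def2-TZVP//B3LYP-D3(BJ)/def2-SVP in the gas phase, in free energy (low modes after Grimme, 1 atm), above the separated molecules.

The standard state comes next. I have a barrier of 15.0 kcal/mol at ωB97M-V/def2-TZVP//B3LYP-D3(BJ)/def2-SVP in the gas phase, in free energy (harmonic, 1 M), above the separated molecules. Beside it I put a barrier of 15.3 kcal/mol at ωB97M-V/def2-TZVP//B3LYP-D3(BJ)/def2-SVP in the gas phase, in free energy (low modes after Grimme, 1 M), above the separated molecules.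

Now the other starting point. The two partners also form a complex at the reactant end of the path. From there the calculation has a barrier of 6.7 kcal/mol at ωB97M-V/def2-TZVP//B3LYP-D3(BJ)/def2-SVP in the gas phase, in electronic energy, above the complex of the two partners. I pair that with a barrier of 10.5 kcal/mol at ωB97M-V/def2-TZVP//B3LYP-D3(BJ)/def2-SVP in the gas phase, in free energy (harmonic, 1 M), above the complex of the two partners.

Now I look at where the step leads. I note a -81.0 kcal/mol reaction energy at ωB97M-V/def2-TZVP//B3LYP-D3(BJ)/def2-SVP in the gas phase, in electronic energy, between the minima at the two ends of the path. I also note a -77.1 kcal/mol reaction energy at B3LYP-D3(BJ)/def2-SVP in the gas phase, in electronic energy, between the minima at the two ends of the path. I close with a -85.5 kcal/mol reaction energy at ωB97M-V/def2-TZVP//B3LYP-D3(BJ)/def2-SVP in the gas phase, in electronic energy, between the separate, relaxed molecules of the two sides. As for the energy of the whole step, the blind forecast of -72.0 kcal/mol for the reaction energy in electronic energy between the separate, relaxed molecules of the two sides at ωB97M-V/def2-TZVP//B3LYP-D3(BJ)/def2-SVP in the gas phase turned out 13.5 kcal/mol too high.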